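The bonds to be made and broken are what we look for in `CC(=O)c1ccc([C:2]#[N+:1][CH2-:4])cc1.c1coc([C:7]#[N:5])n1>>CC(=O)c1ccc([C:2]2=[N:1][CH2:4][N:5]=[C:7]2c2ncco2)cc1`. Reading from left to right, two bonds form, C2-C7 and C4-N5, and the drawing shows no bond that breaks outright. C7-N5 and N1-C2 are each drawn triple on the left and double on the right. C4-N1 is drawn single on both sides, and we keep an eye on it all the same.

The step drawn here, read from left to right, is a 1,3-dipolar cycloaddition of a nitrile ylide to a cyano group.

Partner A is `[CH2-:4][N+:1]#[C:2]c1ccc(C(C)=O)cc1`, which bears N1, C2 and C4, and partner B is `[N:5]#[C:7]c1ncco1`, which bears N5 and C7. On partner A, C2 carries a benzene ring with an acetyl group at the opposite ring position, and C4 is a methylene end. On partner B, C7 carries a five-membered ring holding oxygen and nitrogen. The product holds a new five-membered ring with two nitrogens in it.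

Let us fix our terms on the board: charges are IAO charges and bond orders are Wiberg bond orders in the IAO basis, at B3LYP-D3(BJ)/def2-SVP.

Now we have questions to put. Do the new bonds grow in one stage along the path, or in separate stages? How far has each come at the saddle point? Which partner gives up electrons on the way there? What does it cost, in electronic energy, to bend each partner into shape? And how high is the climb?

We begin with the geometry. The optimised saddle point has lengths of 2.23 Å for C2-C7 and 2.42 Å for C4-N5 at the transition state. How far have these two bonds come? C2-C7 has covered 26% of the way to its product bond order, and C4-N5 has covered 21% of the way to its product bond order. The two forming bonds have made 23% of their change in bond order on average, and the transition state is early. There we also find C7-N5 with a bond order of 2.57 at the transition state and C4-N1 with a bond order of 1.53. Along the path the bonds change in one stage.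

Next we follow the electrons. Partner A has given up 0.22 e of charge at the transition state, and partner B has taken up 0.22 e of charge at the transition state.

Now we turn to the energies. Unless something else is named, barriers are counted from the separated molecules and given in free energy (low modes after Grimme, 1 atm), in the gas phase, at ωB97M-V/def2-TZVP//B3LYP-D3(BJ)/def2-SVP.

We take the bending of the partners next. The electronic distortion energy of partner B at B3LYP-D3(BJ)/def2-SVP in the gas phase, 7.9 kcal/mol, is smaller than that of partner A, 11.7 kcal/mol. Once bent, the partners meet with an electronic interaction energy of -18.4 kcal/mol between the two distorted partners at the transition state at B3LYP-D3(BJ)/def2-SVP in the gas phase.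

How high is the climb itself? The calculation gives a barrier of 18.1 kcal/mol in free energy (low modes after Grimme, 1 atm) above the separated molecules at ωB97M-V/def2-TZVP//B3LYP-D3(BJ)/def2-SVP in the gas phase.

Where does the step end? It closes with a reaction energy that comes to -48.4 kcal/mol in free energy (low modes after Grimme, 1 atm) between the separate, relaxed molecules of the two sides at ωB97M-V/def2-TZVP//B3LYP-D3(BJ)/def2-SVP in the gas phase.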